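`[Pd+:2]<-1<-2([c:5]3c(c(/C(O)=C\c4ncccc4)ccc3)Cl)(<-[CH:6](=[CH2:4]2)C#N)<-[P:3](c2ccccc2)(c2ccccc2)CCC[P:1]1(c1ccccc1)c1ccccc1>>[Pd+:2]<-1<-2([C@H:6](C#N)[CH2:4][c:5]32cccc(/C(O)=C\c2ncccc2)c3Cl)<-[P:3](c2ccccc2)(CCC[P:1]1(c1ccccc1)c1ccccc1)c1ccccc1`

Start at the pyridine ring, at the far end of the drawing. Its carbon next to nitrogen carries an enol arm, and the carbon-carbon double bond of that arm leads you to a carbon with a hydroxyl group. That carbon sits on a benzene ring. Walk around the ring, past the carbon with chlorine, and you reach C5, which is bonded to Pd2. What else sits on the metal? The ligands on Pd2 at the start include bis(diphenylphosphino)propane. P1 and P3 are its phosphorus atoms, and with Pd2 and the propane chain they form a ring. Beside them you find an alkene, C6-C4, with a nitrile on C6. Arrows mark ligand atoms that lend electrons to the metal, and arrows from neighbouring carbons stand together for one side-on hold.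

What happens here? As drawn, the step is an insertion of an alkene into a bond between cationic palladium and an aryl carbon. In the drawing C5-C4 forms while Pd2-C4 breaks, Pd2-C5 loosens, Pd2-C6 becomes a sigma bond and C6-C4 drops from a double to a single bond. Both energies and geometries were computed with a neural network potential, OrbMol v2. The alkene starts in the plane of the other ligands, so no turn from an upright form is in the barrier. Only this one step of the cycle was computed. The system holds one positive charge, and the counterion was left out.

The forecaster was given the structures, the type of step, the method and a remark on the start, and no number. The forecaster reasoned first that the wide-biting chelate held the metal in a square plane and crowded the phenyl groups around the reacting site, pushing the aryl group and the alkene towards each other. The positive charge made the metal electrophilic and held the alkene tightly, it reasoned, yet the strong donor P1 weakened the Pd2-C5 bond and helped migration. The ortho chlorine had already set the aryl ring in the orientation its pi system needed to reach C4, and the strain it added was taken to trim the barrier a little. The forecaster judged that the nitrile made the alkene a good acceptor and that attack at the unsubstituted C4 left the metal on C6, a well stabilised carbanion-like centre. The forecaster set aside the remote enol and pyridyl arm and placed the barrier a little below that for a simple alkene. It judged the step clearly downhill, with a new sigma bond, a new metal-alkyl bond and a side-on arene contact filling the vacant site. It pictured the saddle as early to central.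

How far has the new bond come at each point? At the outset C5-C4 is 2.66 Å, at the top 2.02 Å, at the finish 1.52 Å, and for C5-C4 in the transition structure the guess came to 2.05 Å, 0.03 Å too long. What about the bond from the metal to the aryl carbon? At the outset Pd2-C5 is 2.05 Å, at the top 2.14 Å, and on Pd2-C5 at the transition state the forecaster gave 2.11 Å, which is 0.03 Å too short. And the alkene end that gains the aryl group? Pd2-C4 passes from 2.37 Å at the outset to 2.35 Å at the top and to 2.76 Å at the finish. At the outset C6-C4 is 1.36 Å, at the top 1.43 Å, at the finish 1.53 Å. Pd2-C6 moves from 2.14 Å at the top to 2.09 Å at the finish. What do the phosphorus atoms do? Pd2-P1 moves from 2.39 Å at the outset to 2.31 Å at the top and to 2.26 Å at the finish. Pd2-P3 stands at 2.31 Å at the top, against 2.28 Å at the outset and 2.38 Å at the finish. C5 stays on Pd2 at the end in a looser hold, drawn as an arrow. On Pd2, C5 lies opposite P1 at the start and C6 opposite P3 at the end; forms with the ligands rearranged were not computed.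

OrbMol v2 imitates ωB97M-V/def2-TZVPD; a small network trained at this level on like steps corrected its electronic energies. Now for the energies. Barriers count from the first minimum, in gas-phase electronic energy. This step has a barrier that comes to 7.9 kcal/mol. The barrier comes from one starting conformer. Counted from the start, the final form is 18.0 kcal/mol lower. How did the forecast fare on these? The forecast of 13.0 kcal/mol for the barrier came out 5.1 kcal/mol too high. The forecast of -14.0 kcal/mol for end minus start ended up 4.0 kcal/mol too high.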